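`ON=C1C[NH:9][CH2:6]1`

Look at the bonds that change: C6-H6 breaks and N9-H6 forms, and that is the whole list. The starting material is `ON=C1C[NH:9][CH2:6]1`, a four-membered ring in which the amine nitrogen N9 sits directly beside the methylene carbon C6, and C6 in turn is attached to the ring carbon that carries the oxime group. What does the hydrogen do? H6 leaves C6 and lands on the neighbouring N9. Read the product, `ON=C1C[NH2+:9][CH-:6]1`, and you find a formal negative charge on C6 and a formal positive charge on N9, which now carries two hydrogens. Which atoms take part at the saddle point? Only C6, H6 and N9, and there they form a ring of three atoms.

The saddle point and the minima on both sides of it were optimised at B3LYP-D3(BJ)/def2-SVP; every other level you will hear about is a single point on those geometries. Two questions are open. How high is the climb for this hydrogen shift between neighbours? And how much does that number move when the level changes?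

You need a convention before you can read any energy: energies are given in electronic energy at B3LYP-D3(BJ)/def2-SVP in the gas phase, unless something else is named, and a barrier is counted from the minimum at the reactant end of the path.

Now the barriers. The calculation gives the following for the hydrogen shift: on the geometries optimised at B3LYP-D3(BJ)/def2-SVP, the saddle point's and those of the minima on both sides, the barrier in electronic energy above the minimum at the reactant end of the path in the gas phase comes to 68.9 kcal/mol at B3LYP-D3(BJ)/def2-SVP, 69.0 kcal/mol at B3LYP/def2-SVP and 69.6 kcal/mol at ωB97M-V/def2-TZVP.

What about the energy of the product end? At the geometry's own level the calculation gives a 41.7 kcal/mol reaction energy in electronic energy between the minima at the two ends of the path at B3LYP-D3(BJ)/def2-SVP in the gas phase. Leaving out the dispersion term, you get a 41.9 kcal/mol reaction energy in electronic energy between the minima at the two ends of the path at B3LYP/def2-SVP//B3LYP-D3(BJ)/def2-SVP in the gas phase. The third level gives a 41.3 kcal/mol reaction energy in electronic energy between the minima at the two ends of the path at ωB97M-V/def2-TZVP//B3LYP-D3(BJ)/def2-SVP in the gas phase.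

Now you can take the shifts of the barrier, in the same order of levels. Set against B3LYP-D3(BJ)/def2-SVP, B3LYP/def2-SVP//B3LYP-D3(BJ)/def2-SVP moves the barrier, counted from the minimum at the reactant end of the path, by 0.0 kcal/mol, which counts as about the same, both in electronic energy in the gas phase. Set against B3LYP-D3(BJ)/def2-SVP, ωB97M-V/def2-TZVP//B3LYP-D3(BJ)/def2-SVP moves the barrier, counted from the minimum at the reactant end of the path, by 0.7 kcal/mol, which counts as about the same, both in electronic energy in the gas phase.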